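Start with the structures: `CO[c:2]1[cH:4][cH:1][cH:9]c(=O)[o:7]1.CO[C:3]#[CH:10]>>CO[C@@:2]12[CH:4]=[CH:1][C@@H:9](C(=O)[O:7]1)[C:3](OC)=[CH:10]2`. The left-hand molecule is a six-membered ring with one ring oxygen and a ring carbonyl group. Now find the labels. C2 carries a methoxy group and is also bonded to the ring oxygen, O7. C9 carries a hydrogen and sits next to the ring carbonyl carbon. What about the alkyne? Its two ends differ: C3 carries a methoxy group of its own, and C10 carries a hydrogen.

What has to change? Compare the two sides and you see that C9-C3 forms and C2-C10 forms, so two new bonds join the molecules. On the right, C1-C4 and C3-C10 are drawn as double bonds. The ring oxygen and the carbonyl carbon now make a bridge between C2 and C9. As drawn, from left to right, this step is a Diels-Alder reaction of a 2-pyrone with an alkyne.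

Three questions are open for you. How high is the climb to the saddle point? From which point do you count it? And how does the number respond when you change the level?

Unless something else is named, an energy here is an electronic energy at ωB97M-V/def2-TZVP on geometries from B3LYP-D3(BJ)/def2-SVP in the gas phase, and a barrier is counted from the separated molecules. The calculation finds a saddle point with a 21.9 kcal/mol barrier in electronic energy above the separated molecules at ωB97M-V/def2-TZVP//B3LYP-D3(BJ)/def2-SVP in the gas phase.

Is that the only way to quote it? The two partners also form a complex at the reactant end of the path, and that minimum is a starting point of its own. Seen from that minimum, the computed path has a 28.5 kcal/mol barrier in electronic energy above the complex of the two partners at ωB97M-V/def2-TZVP//B3LYP-D3(BJ)/def2-SVP in the gas phase. How far apart do the two zeros lie? Counted from the complex of the two partners the barrier in electronic energy at B3LYP-D3(BJ)/def2-SVP in the gas phase is 8.6 kcal/mol higher than counted from the separated molecules. The depth of the complex is no sharp number here: in a double-zeta basis close partners borrow each other's basis functions, and that lowers both the complex and the transition state by a few kcal/mol against the separated molecules.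

Now hold the structures still and turn to the level. What do you get on the same geometries? On the geometries optimised at B3LYP-D3(BJ)/def2-SVP, the saddle point's and those of the minima on both sides, the barrier in electronic energy above the separated molecules in the gas phase comes to 18.9 kcal/mol at B3LYP-D3(BJ)/def2-SVP, 17.9 kcal/mol at B3LYP-D3(BJ)/6-31G(d), 20.6 kcal/mol at M06-2X/6-311+G(d,p), 22.1 kcal/mol at ωB97X-D/def2-SVP and 21.9 kcal/mol at ωB97M-V/def2-TZVP.

Which way does each one move the barrier? Go through them in turn, with the level of the geometries as your yardstick. Set against B3LYP-D3(BJ)/def2-SVP, B3LYP-D3(BJ)/6-31G(d)//B3LYP-D3(BJ)/def2-SVP moves the barrier, counted from the separated molecules, by 1.0 kcal/mol, which counts as about the same, both in electronic energy in the gas phase. Next, set against B3LYP-D3(BJ)/def2-SVP, M06-2X/6-311+G(d,p)//B3LYP-D3(BJ)/def2-SVP raises the barrier, counted from the separated molecules, by 1.7 kcal/mol, both in electronic energy in the gas phase. And set against B3LYP-D3(BJ)/def2-SVP, ωB97X-D/def2-SVP//B3LYP-D3(BJ)/def2-SVP raises the barrier, counted from the separated molecules, by 3.2 kcal/mol, both in electronic energy in the gas phase.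

Where does the step lead, once both new bonds stand? The path shows a -33.1 kcal/mol reaction energy in electronic energy between the minima at the two ends of the path at B3LYP-D3(BJ)/def2-SVP in the gas phase. The step closes with a -39.5 kcal/mol reaction energy in electronic energy between the minima at the two ends of the path at ωB97M-V/def2-TZVP//B3LYP-D3(BJ)/def2-SVP in the gas phase.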